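The question is this: for the step `CC(=O)N(C)[C:1](=[CH2:4])[CH2:2][O:9][C:7]#[N:3]>>CC(=O)N(C)[C:1]([CH2:4][N:3]=[C:7]=[O:9])=[CH2:2]`, how high is the barrier at each of several levels of theory, all resting on the structures of a single optimisation?

The bonds change in a ring of six atoms at the saddle point: C1, C2, O9, C7, N3 and C4. In the reactant, C1 carries the amide nitrogen and is double-bonded to the methylene carbon C4. C2 is the second methylene carbon, joined to C1 and to O9, and O9 carries the cyano group, in which C7 is triple-bonded to N3. Across the ring, N3-C4 forms and O9-C2 breaks. C1-C4 drops to a single bond, while C2-C1 and C7-O9 each rise to a double bond. N3-C7 is drawn triple on the left and double on the right. As drawn, from left to right, this step is a [3,3]-sigmatropic rearrangement of an allylic cyanate or thiocyanate to an isocyanate or isothiocyanate.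

The saddle point and the minima on both sides were optimised at B3LYP-D3(BJ)/def2-SVP in the gas phase, and every other level is a single point on those structures. How high is the saddle point at the level of the optimisation, and what do the single points give? Unless something else is named, an energy here is an electronic energy at B3LYP-D3(BJ)/def2-SVP in the gas phase and a barrier is counted from the reactant at its lowest located minimum. The optimisation level itself yields a barrier of 17.5 kcal/mol above the reactant at its lowest located minimum, in electronic energy at B3LYP-D3(BJ)/def2-SVP in the gas phase. The first single point uses the basis set of the optimisation and comes to a barrier of 17.9 kcal/mol above the reactant at its lowest located minimum, in electronic energy at B3LYP/def2-SVP//B3LYP-D3(BJ)/def2-SVP in the gas phase. The second uses another basis set and arrives at a barrier of 16.1 kcal/mol above the reactant at its lowest located minimum, in electronic energy at B3LYP/6-31G(d)//B3LYP-D3(BJ)/def2-SVP in the gas phase. The third pairs the functional of the optimisation with that second basis set, for a barrier of 15.6 kcal/mol above the reactant at its lowest located minimum, in electronic energy at B3LYP-D3(BJ)/6-31G(d)//B3LYP-D3(BJ)/def2-SVP in the gas phase. The last has a functional and a basis set of its own and yields a barrier of 24.1 kcal/mol above the reactant at its lowest located minimum, in electronic energy at M06-2X/6-311+G(d,p)//B3LYP-D3(BJ)/def2-SVP in the gas phase.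

What lies at the far end of the path, where the isocyanate stands? The optimisation level has a reaction energy of -30.7 kcal/mol between the reactant and the product, each at its lowest located minimum, in electronic energy at B3LYP-D3(BJ)/def2-SVP in the gas phase. The first single point comes to a reaction energy of -30.7 kcal/mol between the reactant and the product, each at its lowest located minimum, in electronic energy at B3LYP/def2-SVP//B3LYP-D3(BJ)/def2-SVP in the gas phase. For the second, the calculation has a reaction energy of -28.3 kcal/mol between the reactant and the product, each at its lowest located minimum, in electronic energy at B3LYP/6-31G(d)//B3LYP-D3(BJ)/def2-SVP in the gas phase. The third arrives at a reaction energy of -28.3 kcal/mol between the reactant and the product, each at its lowest located minimum, in electronic energy at B3LYP-D3(BJ)/6-31G(d)//B3LYP-D3(BJ)/def2-SVP in the gas phase. The last yields a reaction energy of -26.1 kcal/mol between the reactant and the product, each at its lowest located minimum, in electronic energy at M06-2X/6-311+G(d,p)//B3LYP-D3(BJ)/def2-SVP in the gas phase.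

How far does each barrier lie from that of the optimisation level? Taking the single points in the same order, the first comes out like this: in electronic energy in the gas phase, the change from B3LYP-D3(BJ)/def2-SVP to B3LYP/def2-SVP//B3LYP-D3(BJ)/def2-SVP moves the barrier, counted from the reactant at its lowest located minimum, by 0.4 kcal/mol: the two values count as about the same. For the second basis set, in electronic energy in the gas phase, the change from B3LYP-D3(BJ)/def2-SVP to B3LYP/6-31G(d)//B3LYP-D3(BJ)/def2-SVP lowers the barrier, counted from the reactant at its lowest located minimum, by 1.4 kcal/mol (this shift includes the effect of dropping the dispersion correction). With the functional of the optimisation on that basis set, in electronic energy in the gas phase, the change from B3LYP-D3(BJ)/def2-SVP to B3LYP-D3(BJ)/6-31G(d)//B3LYP-D3(BJ)/def2-SVP lowers the barrier, counted from the reactant at its lowest located minimum, by 1.9 kcal/mol. For the last single point, in electronic energy in the gas phase, the change from B3LYP-D3(BJ)/def2-SVP to M06-2X/6-311+G(d,p)//B3LYP-D3(BJ)/def2-SVP raises the barrier, counted from the reactant at its lowest located minimum, by 6.6 kcal/mol.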